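`c1ccc2cc(-c3nc4c(nc[n:6][c:4]4[NH:8][C:5](=[O:2])[c:7]4cccc[cH:3]4)[nH]3)ccc2c1`

Two fused six-membered rings make up a naphthalene, and a single bond joins it to the five-membered ring of a purine, whose other ring is six-membered and holds two ring nitrogens. That second ring bears, at C4 beside the ring nitrogen N6, the amide nitrogen N8, and the amide leads through the carbonyl carbon C5 to a phenyl ring entered at C7, with C3 as one of the ring carbons flanking C7: `c1ccc2cc(-c3nc4c(nc[n:6][c:4]4[NH:8][C:5](=[O:2])[c:7]4cccc[cH:3]4)[nH]3)ccc2c1`.

What happens here is a rotation about the carbon-nitrogen bond in an N-aryl amide. The moving bond is C5-N8. At one end N8 holds H8 and the purine carbon C4; at the other end C5 holds O2 and the phenyl carbon C7. The naphthalene lies at the far end of the purine, away from the amide. The source of energies and structures is OrbMol v2 (a neural network potential).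

The drawing leaves several matters open. Which group faces O2 at each end of the motion? How far do the dihedral angles travel? Does C5-N8 stretch at the top, and does N8 keep its bonds in one plane there? Do the single bonds to the two rings stay still? How high does the barrier lie, and do the two ends differ in energy?

The sides of the amide come first. Before the turn H8 stands on the side of O2, and after the turn C4 does. Before the turn the dihedral angle O2-C5-N8-H8 is about 15°, at the transition state 82°, after the turn about 160°. The dihedral angle O2-C5-N8-C4 moves from about -150° before the turn to -65° at the saddle point and to about -5° after the turn. At the transition state H8 and C4 straddle the carbonyl plane and lean toward O2.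

The bond itself and its nitrogen come next. At the saddle point C5-N8 reads 1.45 Å; it is 1.40 Å before the turn and 1.39 Å after the turn. The total of the bond angles around N8 is 358° before the turn, about 350° in the transition structure and 359° after the turn.

The two ring attachments remain. C5-C7 turns as well on the way. The departure from flat about C5-C7 is about 40° before the turn, about 5° at the transition state and about 25° after the turn. The departure from flat about N8-C4 reads about 25° in the transition state, against about 5° before the turn and about 20° after the turn. The potential stands in for ωB97M-V in def2-TZVPD.

With the shape settled, the energies remain. The scale is gas-phase electronic energy, from the starting minimum. The turn takes a barrier of 7.4 kcal/mol. The barrier is that of a single starting conformer. The end minus the start comes to 0.9 kcal/mol, and the two count as level. Just one of the two paths over the top was computed.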